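The reaction `CC(C)(C)[N+:9](O)([O-:1])[CH3:7]>>CC(C)(C)[N:9](O)[O:1][CH3:7]` starts from a nitrogen, N9, that carries a tert-butyl group, a hydroxyl group, the methyl carbon C7 and the oxygen O1. The steps of one class all share one pattern of changing bonds between the same elements; in this step a carbon-oxygen bond forms and a carbon-nitrogen bond breaks; the members are steps that start from one molecule, taken from a public data set and computed anew. The class takes in which changing bonds share an atom and leaves out all else in a structure; in size the members go up to 10 non-hydrogen atoms. The reactant is a single molecule that is neutral overall and carries two formal charges: N9 is positive with four bonds, and O1 is negative with N9 as its one bonded neighbour. C7 bears three hydrogens, and C7-N9 is its one bond to an atom other than hydrogen. The tert-butyl group is joined to N9 through a carbon that bears three methyl groups, and the hydroxyl oxygen is a second oxygen on N9, distinct from O1. As drawn, C7-O1 forms and C7-N9 breaks, and C7 is the atom that the two bonds share. O1 and N9 are directly bonded in the reactant, and at the saddle point C7, N9 and O1 make up a ring of three atoms. In the product, the new bond C7-O1 makes O1 the oxygen of a methoxy group; O1 now bears C7 and N9, N9 bears the tert-butyl carbon, the hydroxyl oxygen and O1, and both atoms are formally neutral. In this class one molecule passes through the saddle point; its barriers here are measured from the minimum at the reactant end of the path, at B3LYP-D3(BJ)/def2-SVP, on that level's own geometries and harmonic frequencies, the gas ideal at 1 atm, 298.15 K. A Gibbs free energy of activation adds to the electronic barrier the changes in zero-point energy, thermal enthalpy and, times minus the temperature, entropy. This step's barrier: 67.1 kcal/mol in electronic energy, 64.5 kcal/mol in free energy; the correction is -2.6 kcal/mol. One molecule keeps its translation and nearly all its rotation: the entropy term alone comes to -0.4 kcal/mol. In the 137 steps counted for this class the median correction is -2.3 kcal/mol, four in five from -3.4 kcal/mol to -0.6 kcal/mol; this step's correction lies inside that range. Taking 2.3 kcal/mol off the electronic barrier of each of these steps gave the one in free energy to within 1.7 kcal/mol in at least four cases in five: the margin to keep. On this step the rule predicts 64.8 kcal/mol, the calculation finds 64.5 kcal/mol, 0.3 kcal/mol away, inside the margin.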